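Let us start with the groups around the reacting atoms in `CC[C:6](=O)[N:7](C)/[CH:9]=[N:4]/C(OC)OC>>CC[C:6](=O)[N:4](C(OC)OC)/[CH:9]=[N:7]/C`. C6 is the carbonyl carbon of a propanoyl group, and on the left it sits on N7. N7 also carries a methyl group and is joined to C9. C9 bears one hydrogen and is double-bonded to N4, and N4 carries the dimethoxymethyl group. On the right the propanoyl group sits on N4, which keeps the dimethoxymethyl group, and the double bond from C9 runs to N7, which keeps its methyl group. So C6-N4 forms and C6-N7 breaks, while N7-C9 rises to a double bond and C9-N4 drops to a single bond. The step drawn here, read from left to right, is a 1,3-shift of an acyl group between the two nitrogens of an amidine.

From the structures one would expect N4 to attack C6 as a nucleophile, with N7 leaving once C6 has become tetrahedral. The forecaster reasoned that C6-N4 would change before C6-N7. The forecaster pictured an addition phase and then an elimination phase, so the path would run in two stages. Both partial bonds to C6 should be comparable at the saddle, so the transition state should be central. The forecaster argued that the carbonyl would lose conjugation with N7 and that the dimethoxymethyl group would make N4 less nucleophilic; it judged from these two costs how high the barrier should be.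

Now we turn to the calculation: unless something else is named, an energy here is an electronic energy at B3LYP-D3(BJ)/def2-SVP in the gas phase and a barrier is counted from the minimum at the reactant end of the path. Bond orders are Wiberg bond orders in the IAO basis and charges are IAO charges.

Where does the transition state lie? The transition state is reached at 73% of the stretch of the path in which the bonds change. At this saddle we watch C6-N4 and C6-N7: at 73% of the stretch of the path in which the bonds change, the electronic energy at B3LYP-D3(BJ)/def2-SVP in the gas phase is 34.7 kcal/mol above the minimum at the reactant end of the path, with C6-N4 at 1.71 Å (bond order 0.61), C6-N7 at 1.79 Å (0.52).

How high is that saddle? The calculation gives a barrier that comes to 36.0 kcal/mol above the minimum at the reactant end of the path, in electronic energy at ωB97M-V/def2-TZVP//B3LYP-D3(BJ)/def2-SVP in the gas phase. Right beside it stands a barrier that comes to 34.7 kcal/mol above the minimum at the reactant end of the path, in electronic energy at B3LYP-D3(BJ)/def2-SVP in the gas phase. The blind forecast of 33.0 kcal/mol for the barrier in electronic energy above the minimum at the reactant end of the path at B3LYP-D3(BJ)/def2-SVP in the gas phase came out 1.7 kcal/mol too low, which counts as a hit.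

Now the shape of the path: the blind forecast that the path would run in two stages does not hold: the path runs in one stage. The blind forecast that the transition state would be central holds: the two forming and breaking bonds have made 60% of their change in bond order at the transition state, on average: by that measure (under 40% early, over 60% late) it is central; where it lies on the way, in per cent of the stretch, is another measure.

Do C6-N4 and C6-N7 change together or one after the other? C6-N4 has made half of its change by 67% of the stretch of the path in which the bonds change, and C6-N7 has made half of its change by 71% of that stretch. As for the sequence, the blind forecast that C6-N4 would change before C6-N7 along the path stays open: the calculation does not settle it.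

Then we look at C6-N4 and C6-N7 once more: at 98% of the stretch of the path in which the bonds change, the electronic energy at B3LYP-D3(BJ)/def2-SVP in the gas phase is 22.3 kcal/mol above the minimum at the reactant end of the path, with C6-N4 at 1.49 Å (bond order 0.87), C6-N7 at 2.30 Å (0.09). The path goes on beyond the point at 98% of that stretch: the energy there is still 9.9 kcal/mol above the minimum at the product end of the path. We end with a reaction energy of 12.4 kcal/mol between the minima at the two ends of the path, in electronic energy at B3LYP-D3(BJ)/def2-SVP in the gas phase.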